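The question is how high the barrier of the step `CCC[C:4](=[O:7])/[CH:1]=[CH:5]\[O:3][SiH:8](C)C>>CCC/[C:4]([O:7][SiH:8](C)C)=[CH:1]/[CH:5]=[O:3]` lies and what its transition state looks like. On seeing the structures, the forecaster reasoned that the Z double bond would place O3 and O7 on the same side and that both oxygens could then reach silicon. As drawn, O3 carries the silyl group, and C4 carries the propyl chain and the ketone oxygen O7. On the way to the product, O7-Si8 forms and O3-Si8 breaks. C4-C1 rises to a double bond and C5-O3 rises to a double bond, while O7-C4 drops to a single bond and C1-C5 drops to a single bond.

The forecaster pictured a hypervalent silicon with both oxygens in apical positions and both partial bonds stretched. It reasoned that reactant and product would be near-degenerate isomers. It concluded that the transition state would be central and that the two silicon-oxygen partial bonds would have similar lengths. It expected a slight climb from reactant to product to leave O3-Si8 marginally shorter than O7-Si8, but this reasoning runs Hammond's postulate backwards, since a climb favours a later transition state with the breaking bond the longer one. For the barrier, the forecaster reasoned that the transfer would be well organised and that the hydride on silicon would ease it. It assumed that silicon would accommodate the extra partner well.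

The step drawn here, read from left to right, is a 1,5-shift of a silyl group between the two oxygens of a silyl enol ether of a 1,3-dicarbonyl compound.

The setting, unless another is named: electronic energy, ωB97M-V/def2-TZVP//B3LYP-D3(BJ)/def2-SVP, the gas phase, with a barrier measured from the reactant at its lowest located minimum. The energy of the overall change comes first, and the calculation has a reaction energy that comes to 0.3 kcal/mol in electronic energy between the reactant and the product, each at its lowest located minimum at ωB97M-V/def2-TZVP//B3LYP-D3(BJ)/def2-SVP in the gas phase. The climb to the saddle point comes out as a barrier of 7.7 kcal/mol in electronic energy above the reactant at its lowest located minimum at ωB97M-V/def2-TZVP//B3LYP-D3(BJ)/def2-SVP in the gas phase. The blind forecast of 19.0 kcal/mol for the barrier in electronic energy above the reactant at its lowest located minimum at ωB97M-V/def2-TZVP//B3LYP-D3(BJ)/def2-SVP in the gas phase proved 11.3 kcal/mol too high.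

The two bonds at silicon are the next question. For the bond that breaks, the path starts with O3-Si8 at 1.72 Å at the reactant end of the path and reaches O3-Si8 at 1.92 Å at the transition state. The forecast of 1.92 Å for O3-Si8 proved exactly right, which counts as a hit. For the bond that forms, the far end of the path has O7-Si8 at 1.71 Å at the product end of the path, and the optimised saddle point has O7-Si8 at 1.94 Å at the transition state. The forecast of 1.97 Å for O7-Si8 proved 0.03 Å too long, which counts as a hit. Set side by side, O7-Si8 at the transition state, 1.94 Å, and O3-Si8, 1.92 Å, are about the same.

What remains is the look of the transition state, read from the electrons as well as the distances. Here by bond order is meant the Wiberg bond order in the IAO basis, by charge the IAO charge, at B3LYP-D3(BJ)/def2-SVP. Silicon is held by two partial bonds, with an O7-Si8 bond order of 0.45 at the transition state and an O3-Si8 bond order of 0.45. Along the carbon framework and its oxygens, the same structure has a C4-C1 bond order of 1.32 and a C5-O3 bond order of 1.42. The remaining two bonds of that framework show an O7-C4 bond order of 1.42 and a C1-C5 bond order of 1.41.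

The charges give a second view of the atoms that exchange the silyl group. The oxygen that gives up silicon appears as O3 with a charge of -0.52 e at the reactant end of the path, and then as O3 with a charge of -0.46 e at the transition state. The oxygen that receives it appears as O7 with a charge of -0.45 e at the reactant end of the path, and then as O7 with a charge of -0.46 e at the transition state. Silicon itself appears as Si8 with a charge of 1.15 e at the reactant end of the path, and then as Si8 with a charge of 1.13 e at the transition state.

How far the step has come at the saddle point is a matter of the two bonds at silicon. O7-Si8 stands at 61% of its change in bond order, and O3-Si8 stands at 37% of its change in bond order. On average the two forming and breaking bonds stand at 49% of their change in bond order. The step as a whole has a synchronicity of 0.76 at the transition state. The blind forecast that the transition state would be central holds: the transition state is central.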